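What does the barrier of this step come to in two kinds of calculation, and what do I allow for on a next step of its class?

Let us start from the drawing and from what sits on the reacting atoms: `CC1(C(=O)C(F)(F)F)CC[C:3](=[O+:4][O-:7])CC1>>CC1(C(=O)C(F)(F)F)CC[C:3]2(CC1)[O:4][O:7]2`. The step drawn here, read from left to right, is a closure of a carbonyl oxide to a dioxirane.

The reactant is built on a six-membered carbocycle. C3 is one of its carbons, and its two neighbours in that ring are methylene groups. The ring carbon opposite C3 is quaternary and bears a methyl group and a trifluoroacetyl group, a ketone carbonyl joined to a trifluoromethyl group. C3 carries no hydrogen: besides its two ring bonds it has a double bond to O4. O4 is joined to O7 by a single bond, and O7 is the terminal atom of this chain. O4 carries the formal positive charge and O7 the formal negative charge, and the two cancel, leaving the reactant neutral overall.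

The one new bond is C3-O7, which forms between the terminal oxygen and the carbon at the other end of the chain. C3-O4 drops to a single bond. The product has a new three-membered ring. Its members are C3, O4 and O7, and C3 is now a spiro centre bearing two oxygens and its two ring methylene groups. Each oxygen now has two single bonds and is formally neutral.

Barriers from the reactant at its lowest located minimum, in electronic energy, in the gas phase, on geometries optimised at B3LYP-D3(BJ)/def2-SVP. -2.4 kcal/mol: by so much this step's barrier moves from M06-2X/def2-TZVP, 24.6 kcal/mol, to ωB97M-V/def2-TZVP, 22.2 kcal/mol. In its class the 32 steps computed alike have a median move of -2.5 kcal/mol; eight of ten of those steps lie between -2.8 kcal/mol and -2.3 kcal/mol: this step lies inside that span. Take the barrier at M06-2X/def2-TZVP of a next step computed alike and add the median of its class; the barrier at ωB97M-V/def2-TZVP should lie within 0.3 kcal/mol of that: no fewer than eight of ten counted steps lay within the allowance. If nothing is added, this step's barrier at M06-2X/def2-TZVP is 2.4 kcal/mol off the one at ωB97M-V/def2-TZVP; adding the median gives 22.1 kcal/mol and leaves 0.1 kcal/mol: within the allowance. This step is not among the 32 steps counted.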